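I look at the drawings before anything else. The diaminomethyl member is `NC(N)[N:2]=[C:3]=O`, and it meets `[H][H]`. The amino(dihydroxy)methyl member is `NC(O)(O)[N:2]=[C:3]=O`, with the same partner. In both, N2 is doubly bonded to C3, and C3 carries a terminal oxygen by a second double bond. N2 also carries one saturated carbon. That carbon is where the two differ. In one member it bears two amino groups and a hydrogen. In the other it bears one amino group and two hydroxyl groups. The changed carbon is bonded to N2, a reacting atom, and it takes no new bond itself.

What must happen is plain from the labelled reaction `NC(N)[N:2]=[C:3]=O.[H][H]>>NC(N)[NH:2][CH:3]=O`. Ha-Hb breaks. N2-Ha forms. C3-Hb forms. N2-C3 drops to a single bond. The four reacting atoms make a ring of four at the transition state.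

Now the expectation from the structures alone. The forecaster pictured Ha as a proton going to N2 and Hb as a hydride going to C3. It reasoned that N2 should profit from electron density. The forecaster argued that the oxygen-bearing group would pull density from N2 more strongly than the diaminomethyl group would. It thought that the hydroxyl groups might also tie up N2 or the terminal oxygen within the reactant. The forecaster assumed that a saturated carbon would damp the effect. It therefore expected the diaminomethyl member to have the lower barrier.

I need energies now, and their convention: barriers are counted from the separate reactants, each as the data set optimised it on its own; unless something else is named they are given in electronic energy, in the gas phase, at B3LYP-D3/TZVP. The energies are the RGD1 data set's own, at B3LYP-D3/TZVP; the set assigned each saddle point to its reaction with a trained classifier and reports no path followed from any of them at a DFT level; bond orders and charges are ours, at B3LYP-D3(BJ)/def2-SVP on the data set's geometries. On which member comes out below: the blind forecast that the diaminomethyl member would have the lower barrier does not hold: the barrier in electronic energy at B3LYP-D3/TZVP in the gas phase (above the separate reactants, each as the data set optimised it on its own) for the diaminomethyl member, 61.1 kcal/mol, is higher than that for the amino(dihydroxy)methyl member, 57.2 kcal/mol. The calculation finds that the barrier in electronic energy at B3LYP-D3/TZVP in the gas phase (above the separate reactants, each as the data set optimised it on its own) of the amino(dihydroxy)methyl member lies 3.9 kcal/mol below that of the diaminomethyl member. As to the size of that gap, the blind forecast of 1.5 kcal/mol for the gap by which the diaminomethyl member would lie below the other, both barriers taken in electronic energy at B3LYP-D3/TZVP in the gas phase (above the separate reactants, each as the data set optimised it on its own), came out 5.4 kcal/mol too large.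

Next I ask about the transition states, bond by bond. A word on the measures I use: the charges are IAO charges and the bond orders are of Wiberg's kind, in the IAO basis, at B3LYP-D3(BJ)/def2-SVP on the data set's geometries. The changed group stands on N2. I take N2-Ha and set it against the breaking bond. In one member, at the transition state of the diaminomethyl member, N2-Ha is less advanced than Ha-Hb. In the other, at the transition state of the amino(dihydroxy)methyl member, Ha-Hb is further along than N2-Ha. Then the bond to carbon: at the transition state of the diaminomethyl member, Ha-Hb is further along than C3-Hb, and at the transition state of the amino(dihydroxy)methyl member, C3-Hb is less advanced than Ha-Hb. Now the two forming bonds side by side: at the transition state of the diaminomethyl member, C3-Hb and N2-Ha are about equally far along, and at the transition state of the amino(dihydroxy)methyl member, C3-Hb and N2-Ha are about equally far along. On position, the transition state is central in both members. I check the reacting atoms themselves: the two members are about the same in the mean share of their change in bond order that the three forming and breaking bonds have made, the charge on Hb, the charge on Ha, the charge on N2, the charge on C3 and the synchronicity, all at the transition state. What remains is the product side, where the reaction energy in electronic energy at B3LYP-D3/TZVP in the gas phase (between the molecules of the two sides, each as the data set optimised it on its own) for the amino(dihydroxy)methyl member, -27.4 kcal/mol, is lower than that for the diaminomethyl member, -25.9 kcal/mol.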